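`Fc1ccccc1[C:9]1=[C:1](Cl)[C:7](=[O:10])[C:6](=[O:5])[O:8]1>>[O+:5]#[C-:6].Fc1ccccc1[C:9](=[O:8])[C:1](Cl)=[C:7]=[O:10]`

`CC(=O)c1ccc([C:9]2=[C:1](Cl)[C:7](=[O:10])[C:6](=[O:5])[O:8]2)cc1>>CC(=O)c1ccc([C:9]([C:1](Cl)=[C:7]=[O:10])=[O:8])cc1.[C-:6]#[O+:5]`

The two reactions drawn here belong to one class: read from left to right, each is a loss of carbon monoxide from a furan-2,3-dione to an alpha-oxoketene.

The 2-fluorophenyl member and the 4-acetylphenyl member share one reacting core: a five-membered ring of C9, C1, C7, C6 and O8. In this ring C9 and C1 are joined by a double bond, C1 carries chlorine, C7 is a ketone carbon bearing O10, and C6 is the carbonyl carbon of a cyclic ester, bearing O5 and bonded to the ring oxygen O8. In both members O8-C6 breaks and C6-C7 breaks, no new bond forms between separate atoms, and C6 departs with O5 as carbon monoxide. In the same step O8-C9 rises to a double bond, C1-C9 drops to a single bond, C7-C1 rises to a double bond, and C6-O5 rises to a triple bond. The remaining atoms make an open chain: C9 is now a ketone carbon bearing O8, and C1, with its chlorine, is double-bonded to C7, the ketene carbon bearing O10.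

The one changed group is the aryl ring on C9, attached by a single bond that stays intact. C9 breaks no bond and forms none, and its two ring bonds change order; it stands next to O8, an atom that loses a bond. In the 2-fluorophenyl member, fluorine sits on the aryl carbon next to the one bonded to C9. In the 4-acetylphenyl member, the acetyl group sits on the aryl carbon opposite that one.

Each structure is the one optimised in the gas phase, and the solvent model is laid on it by a single point; the zero of both barriers is the reactant at its lowest located minimum; electronic energy and the level B3LYP-D3(BJ)/def2-SVP hold for every barrier here; at 1.0 kcal/mol or less a gap counts as too close to call.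

For the 2-fluorophenyl member the barrier in the gas phase is 32.6 kcal/mol, for the 4-acetylphenyl member it is 35.0 kcal/mol, a gap of 2.4 kcal/mol with the 2-fluorophenyl member as the lower.

The barriers in a conductor-like polarizable continuum model of toluene are 34.1 kcal/mol for the 2-fluorophenyl member and 36.5 kcal/mol for the 4-acetylphenyl member, a gap of 2.4 kcal/mol with the 2-fluorophenyl member as the lower.

Between the gas phase and the conductor-like model of toluene the two barriers move by +1.5 kcal/mol (the 2-fluorophenyl member) and +1.5 kcal/mol (the 4-acetylphenyl member): taken as the 4-acetylphenyl member's barrier less the 2-fluorophenyl member's, the gap is +2.4 kcal/mol before the change and after, no move to the tenth.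

Among 345 counted pairs that 238 reactions of the class form, a gap moves by 0.2 kcal/mol in the median where a barrier moves by 1.6 kcal/mol (sizes alone), and by 0.5 kcal/mol or less in eight pairs of ten; where the gap is called in the gas phase, in 196 pairs, the order holds in the conductor-like model of toluene in 185, turns in none and is too close to call in 11; this pair is among those counted.

If a further pair of this class is in question, carry the gap over from the gas phase to the conductor-like model of toluene unchanged and allow 0.5 kcal/mol, which covers eight cases of ten; against a gap's 0.2 kcal/mol, a barrier's own median move is 1.6 kcal/mol: twice as much or more; how true the continuum model is lies outside these numbers.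

This pair's own move of the gap, 0.0 kcal/mol, lies within the 0.5 kcal/mol of eight in ten; the pair's order holds: the 2-fluorophenyl member has the lower barrier in the gas phase and in the conductor-like model of toluene.

How often such an estimate holds was counted on some computed cases of the class; for further cases it may hold less often.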